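`FC(F)(F)/[N:8]=[CH:2]/[O:7][c:3]1ccccc1`

Notes on this one, drawing first. N8 carries the trifluoromethyl group and is double-bonded to C2. C2 carries one hydrogen and O7, and O7 carries the phenyl ring through its ipso carbon C3. The step as drawn: `FC(F)(F)/[N:8]=[CH:2]/[O:7][c:3]1ccccc1>>FC(F)(F)[N:8]([CH:2]=[O:7])[c:3]1ccccc1`. As drawn, from left to right, this step is a Chapman rearrangement. On the right-hand side N8 carries three groups: the trifluoromethyl group, the phenyl ring through C3, and C2, which now holds O7 as a carbonyl oxygen. So C3-N8 forms and C3-O7 breaks, while C2-N8 drops to a single bond and O7-C2 rises to a double bond. The six-membered ring itself stays as drawn.

The forecaster pictured the nitrogen lone pair adding to C3 with O7 leaving as the carbonyl took shape. The forecaster reasoned that the trifluoromethyl group on N8 would blunt its nucleophilicity and that the unsubstituted ring would make C3 a poor electrophile. It thought these features would raise the cost of the step. The forecaster expected a large driving force from the new carbonyl. The forecaster reasoned that this driving force would pull the transition state earlier and that the difficult attack would push it later, so it should be central. The forecaster argued that C3-N8 should change before C3-O7 given the addition character of the attack. It pictured an addition-like phase and then an elimination-like phase, so it expected a path in two stages.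

Now the calculation. Energies are given in electronic energy at B3LYP-D3(BJ)/def2-SVP in the gas phase, unless something else is named, and a barrier is counted from the minimum at the reactant end of the path. Bond orders are Wiberg bond orders in the IAO basis. For the path, keep an eye on C3-N8 and C3-O7: 27% into the stretch of the path in which the bonds change, the electronic energy at B3LYP-D3(BJ)/def2-SVP in the gas phase stands at 39.3 kcal/mol above the minimum at the reactant end of the path; C3-N8 is 2.09 Å long (bond order 0.17), C3-O7 is 1.66 Å long (0.73).

Where does the transition state lie? The transition state lies at 49% of the stretch of the path in which the bonds change. The blind forecast that the transition state would be central holds: judged by how far the bond changes have come at the transition state, 49% on average (under 40% early, over 60% late), the transition state is central; the per cent of the stretch says where it lies on the way, which is another measure.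

How high is the saddle? The calculation gives a barrier in electronic energy above the minimum at the reactant end of the path at ωB97M-V/def2-TZVP//B3LYP-D3(BJ)/def2-SVP in the gas phase that comes to 50.0 kcal/mol. Beside it stands a barrier in electronic energy above the minimum at the reactant end of the path at B3LYP-D3(BJ)/def2-SVP in the gas phase that comes to 48.6 kcal/mol. The blind forecast of 44.0 kcal/mol for the barrier in electronic energy above the minimum at the reactant end of the path at B3LYP-D3(BJ)/def2-SVP in the gas phase lies 4.6 kcal/mol under the calculated value.

And do C3-N8 and C3-O7 change together or one after the other? C3-N8 reaches half of its change at 52% of the stretch of the path in which the bonds change, and C3-O7 reaches half of its change at 47% of that stretch. The blind forecast that C3-N8 would change before C3-O7 along the path stays open: the calculation does not settle it. As for the shape of the path, the forecast that the path would run in two stages does not hold: along the path the bonds change in one stage.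

Then back to C3-N8 and C3-O7: 77% into the stretch of the path in which the bonds change, the electronic energy at B3LYP-D3(BJ)/def2-SVP in the gas phase stands at 35.0 kcal/mol above the minimum at the reactant end of the path; C3-N8 is 1.74 Å long (bond order 0.77), C3-O7 is 2.11 Å long (0.13). At 77% of that stretch the path is not yet at its end: the energy there lies 48.4 kcal/mol above the minimum at the product end of the path. Overall the step comes with a reaction energy of -13.4 kcal/mol in electronic energy between the minima at the two ends of the path at B3LYP-D3(BJ)/def2-SVP in the gas phase.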